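`C[C:9]1=[C:4](C)[C@@H:6](F)[C:2]1=O>>C[C:9](/[C:4](C)=[CH:6]/F)=[C:2]=O`

`C[C:9]1=[C:4](C)[C@@H:6](Br)[C:2]1=O>>C[C:9](/[C:4](C)=[CH:6]/Br)=[C:2]=O`

Each of the two reactions drawn here, read from left to right, is an electrocyclic ring opening of a cyclobutenone to a vinylketene.

The fluoro member and the bromo member differ in one atom: the halogen on C6 is fluorine in the fluoro member and bromine in the bromo member. The rest of the two drawings is the same. Each starting molecule is a four-membered carbon ring with a ketone group, a ring double bond and two methyl groups, one on each alkene carbon. C2 is the carbonyl carbon, C9 and C4 are the alkene carbons, and C6 carries the halogen and a hydrogen. In both reactions C2-C6 breaks, and no new bond forms. C9-C4 drops to a single bond. C4-C6 rises to a double bond, and so does C2-C9. The halogen sits directly on C6, one end of the bond that breaks. Each product is an open-chain vinylketene: C2 is double-bonded to both oxygen and C9, and the halogen stays on C6, now the end carbon of an alkene.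

The two barriers have the same kind of zero: the reactant at its lowest located minimum; gaps of 1.0 kcal/mol or less are left uncalled; both levels use one set of geometries, optimised at B3LYP-D3(BJ)/def2-SVP; the numbers compared are electronic energies in the gas phase.

The barriers at B3LYP-D3(BJ)/def2-SVP are 25.0 kcal/mol for the fluoro member and 26.3 kcal/mol for the bromo member; the gap is 1.3 kcal/mol, and the lower barrier is the fluoro member's.

The fluoro member comes to a barrier of 29.0 kcal/mol at ωB97M-V/def2-TZVP, the bromo member to one of 29.2 kcal/mol; with 0.2 kcal/mol between the two, the barriers are too close to call.

From B3LYP-D3(BJ)/def2-SVP to ωB97M-V/def2-TZVP the fluoro member's barrier moves by +4.0 kcal/mol and the bromo member's by +2.9 kcal/mol; the bromo member's barrier less the fluoro member's makes a gap of +1.3 kcal/mol before the change and of +0.2 kcal/mol after, a move of 1.1 kcal/mol.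

Taking the counted pairs of the class together, 350 pairs of 307 reactions, the same change of level moves a barrier by 3.1 kcal/mol in the median and a pair's gap by 0.5 kcal/mol, sizes without sign; eight of ten gaps move by 0.9 kcal/mol or less; counted over the 237 pairs whose gap is called at B3LYP-D3(BJ)/def2-SVP: the same order at ωB97M-V/def2-TZVP in 192, the other order in none, too close to call in 45; the count takes in this pair too.

Where a further pair of the class comes in, the estimate of the gap at ωB97M-V/def2-TZVP is the gap at B3LYP-D3(BJ)/def2-SVP, to within 0.9 kcal/mol in eight cases of ten; the barriers themselves move at least twice as far: 3.1 kcal/mol in the median against 0.5 kcal/mol; the 0.9 kcal/mol comes from the spread of the gaps' moves and says nothing of the error of either level.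

This pair's own move of the gap, 1.1 kcal/mol, lies beyond the 0.9 kcal/mol that covers eight cases of ten; the order of the two is called at B3LYP-D3(BJ)/def2-SVP and too close to call at ωB97M-V/def2-TZVP.

How often such an estimate holds was counted on some computed cases of the class; for further cases it may hold less often.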